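Here is the step `CC[C:6]1=[CH:3][C:10](=[O:4])[C:9](=[O:2])[O:7]1>>CC[C:6]([CH:3]=[C:10]=[O:4])=[O:7].[C-:9]#[O+:2]`: which bonds change, and how far does its barrier move between two kinds of calculation?

O7-C9 and C9-C10 are the two bonds that have to break, and the remaining changes are changes of bond order among atoms already joined. As drawn, from left to right, this step is a loss of carbon monoxide from a furan-2,3-dione to an alpha-oxoketene.

Start with the reactant, `CC[C:6]1=[CH:3][C:10](=[O:4])[C:9](=[O:2])[O:7]1`. It is a five-membered ring of C6, C3, C10, C9 and O7, with O7 as its one ring oxygen and the other four ring atoms carbon. C6 bears the ethyl group, is singly bonded to O7 and holds the ring's carbon-carbon double bond to C3. C3 carries one hydrogen. C10 is a ketone carbon, doubly bonded to O4 and joined to C3 and C9. C9 is an ester carbonyl carbon, doubly bonded to O2 and joined to C10 and O7. The two carbonyl groups therefore stand on neighbouring ring atoms, and C9 is the one atom shared by both bonds that break.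

On the right stand two molecules, and the ring is gone. C9 leaves with O2 alone as `[C-:9]#[O+:2]`: C9-O2 rises to a triple bond, drawn with a formal minus charge on C9 and a formal plus charge on O2. The open chain `CC[C:6](=[O:7])[CH:3]=[C:10]=[O:4]` remains. In it, O7-C6 rises to a double bond, which makes C6 a ketone carbon, and C3-C6 drops to a single bond. C10-C3 rises to a double bond, and C10 now carries two double bonds, to C3 and O4. C3 keeps its hydrogen and C6 its ethyl group.

Electronic energies in the gas phase, barriers from the reactant at its lowest located minimum; both levels on geometries from B3LYP-D3(BJ)/def2-SVP. At B3LYP/def2-SVP this step's barrier is 27.1 kcal/mol, at B3LYP-D3(BJ)/def2-SVP 27.0 kcal/mol: a move by -0.1 kcal/mol. The class's own record, 219 steps computed alike: a median move of -0.5 kcal/mol, eight of ten from -1.0 kcal/mol to -0.2 kcal/mol: this step lies over the upper end of that span. A small median move, -0.5 kcal/mol: on a next step of this class computed alike allow for 0.5 kcal/mol around the barrier at B3LYP/def2-SVP with the median added: so near the sum came to the barrier at B3LYP-D3(BJ)/def2-SVP in eight of ten or more of these steps. Tried on this step: 26.6 kcal/mol expected, 27.0 kcal/mol found at B3LYP-D3(BJ)/def2-SVP: off by 0.4 kcal/mol, inside the allowance.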